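Reading `C[C:1]#[N+:3][S-:5].CC(C)(C)[C:7]#[CH:4]>>CC(C)(C)[c:7]1[s:5][n:3][c:1](C)[cH:4]1` for the bonds to make and break, C1-C4 and S5-C7 are the two to make, and neither molecule has an atom to lose. The step drawn here, read from left to right, is a 1,3-dipolar cycloaddition of a nitrile sulfide to an alkyne. On the left stands the nitrile sulfide: C1 carries a methyl group and is joined by a triple bond to N3, which bears the formal positive charge, and N3 is bonded to S5, which bears the formal negative charge. Its partner is a terminal alkyne with a triple bond between C4 and C7. C4 carries one hydrogen, and C7 carries a tert-butyl group. On the right stands one neutral molecule, a five-membered ring of three carbons, one nitrogen and one sulfur. The new bonds C1-C4 and S5-C7 close this ring. The product as drawn has no triple bond left, and the ring takes in both atom pairs that carried one. In the product, C4 with its hydrogen stands between the methyl-bearing C1 and the tert-butyl-bearing C7. The comparison is of electronic energies in the gas phase; reaction energies are differences between the separate, relaxed molecules of the two sides; both levels are run on one set of geometries, from B3LYP-D3(BJ)/def2-SVP. This step's reaction energy is -80.6 kcal/mol at B3LYP-D3(BJ)/def2-SVP and -77.4 kcal/mol at B3LYP-D3(BJ)/def2-TZVP, a shift of +3.2 kcal/mol. Among the 396 steps counted for this class, the same change of level shifts the reaction energy by +3.0 kcal/mol in the median, by +1.8 kcal/mol to +4.3 kcal/mol in eight of ten; this step, one of those counted, lies inside that span. On a further step of the class, its reaction energy at B3LYP-D3(BJ)/def2-SVP plus 3.0 kcal/mol stands for the one at B3LYP-D3(BJ)/def2-TZVP; the margin is 1.3 kcal/mol, that span's farthest reach from its median; the margin tells how well the one level can stand in for the other in this class, not how accurate either is. This step by the rule: -80.6 kcal/mol plus 3.0 kcal/mol comes to -77.6 kcal/mol; at B3LYP-D3(BJ)/def2-TZVP the calculation gives -77.4 kcal/mol; the difference, 0.2 kcal/mol, is inside the margin.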